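`FC(F)(F)[C:9]#[N+:8][O-:2].O=C1C=CC(=O)[CH:7]=[C:5]1Cl>>O=C1C=CC(=O)[C@H:7]2[C:9](C(F)(F)F)=[N:8][O:2][C@@:5]12Cl`

`FC(F)(F)[C:9]#[N+:8][O-:2].COC(=O)[C:5]1=[CH:7]C(=O)C=CC1=O>>COC(=O)[C@@:5]12C(=O)C=CC(=O)[C@@H:7]1[C:9](C(F)(F)F)=[N:8][O:2]2`

The pair shown is made of two reactions of a single class: each time, from left to right as drawn, a 1,3-dipolar cycloaddition of a nitrile oxide to an alkene.

One thing separates the two drawings: the chloro member has a chlorine atom on C5, and the methoxycarbonyl member has a methoxycarbonyl group on that same carbon. On the left of each reaction stand two separate molecules. One is the same nitrile oxide in both, with the chain C9, N8, O2 and a trifluoromethyl group on C9. The other is a six-membered ring with two ketone groups and the double bond C7-C5; C5 carries the changed group and C7 carries a hydrogen. On the right of each reaction stands one molecule. For both members, it has two bonds that the left-hand side lacks: C9-C7 and O2-C5. C7-C5 drops to a single bond, and C9-N8 is triple on the left and double on the right. No bond breaks outright, and the plus charge on N8 and the minus charge on O2 are gone. O2, N8, C9, C7 and C5 now make a five-membered ring, fused to the six-membered ring along C7-C5. The changed group sits directly on C5 on both sides, an atom whose bonds change. On the left, C5 is a doubly bonded ring carbon; on the right, it holds O2, the changed group, C7 and a ring carbonyl carbon. C7 is the neighbouring atom: it keeps its hydrogen and has C9 as a new partner.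

A reaction energy is, for both members, the difference between the separate, relaxed molecules of the two sides, left-hand side subtracted from right-hand side; at neither level is a structure relaxed again: reactants and products stand as optimised at B3LYP-D3(BJ)/def2-SVP; lower means further towards the negative; at 1.0 kcal/mol or less apart, two reaction energies are too close to call; the four reaction energies are electronic energies, computed for the gas phase.

Taken at B3LYP/def2-SVP, the reaction energy is -30.0 kcal/mol in the chloro member's case and -31.0 kcal/mol in the methoxycarbonyl member's; neither is named as the lower, since 1.0 kcal/mol is too close to call.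

The chloro member's reaction energy at B3LYP-D3(BJ)/def2-SVP amounts to -37.9 kcal/mol, the methoxycarbonyl member's to -39.2 kcal/mol: a difference of 1.3 kcal/mol, and the methoxycarbonyl member lies lower.

The methoxycarbonyl member's reaction energy less the chloro member's equals the energy of an exchange on paper, in which the methoxycarbonyl member's reaction runs forwards and the chloro member's backwards.

As the level changes, the chloro member's reaction energy shifts by -7.9 kcal/mol, the methoxycarbonyl member's by -8.2 kcal/mol: the difference goes from -1.0 kcal/mol to -1.3 kcal/mol, a change of 0.3 kcal/mol.

From 961 reactions of this class 865 pairs were formed and counted: the median sizes are 7.4 kcal/mol for the shift of a reaction energy and 0.6 kcal/mol for the change of a difference; in eight pairs out of ten the change stays at 1.3 kcal/mol or less; 597 pairs can be ranked at B3LYP/def2-SVP, and at B3LYP-D3(BJ)/def2-SVP the ranking is unchanged in 528, reversed in 8 and lost, as too close, in 61; this pair is one of the pairs counted for the class.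

If a pair is a new one of this class, the difference at B3LYP/def2-SVP is kept as the estimate at B3LYP-D3(BJ)/def2-SVP, with 1.3 kcal/mol either way covering eight cases out of ten; the ranking is kept in 528 of 597 ranked pairs; single reaction energies are shifted at least twice as much, 7.4 kcal/mol against 0.6 kcal/mol in the median; the accuracy of either level is not what these counts test.

For this pair the rule is off by 0.3 kcal/mol, a miss within the 1.3 kcal/mol that covers eight pairs in ten; no ranking can be given at B3LYP/def2-SVP; at B3LYP-D3(BJ)/def2-SVP the methoxycarbonyl member is the lower.

How often such an estimate holds was counted on some computed cases of the class; for further cases it may hold less often.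

The reaction energies are better taken from ωB97M-V/def2-TZVP, which on the same geometries gives -45.8 kcal/mol for the chloro member and -47.4 kcal/mol for the methoxycarbonyl member.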